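Take the step `COC(OC)[S@@+:9]([CH2-:6])[C:7](C)(C)[CH3:3]>>COC(OC)[S:9][CH3:6].C[C:7](C)=[CH2:3]` and look at the sulfur S9 on the left: what sits on it? You find three carbons: that of a dimethoxymethyl group, the methylene carbon C6, and C7, which carries three methyl groups, with C3 as one of them.

The step drawn here, read from left to right, is an alpha',beta elimination of a free sulfonium ylide over five centres, the ylide carbon taking the beta hydrogen, giving an alkene and a sulfide.

Which atoms carry a formal charge on the left? S9 is drawn with a plus charge and its neighbour C6 with a minus charge. Where is H3? It is one of the three hydrogens on C3, and C3 reaches S9 by way of C7.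

What do you have on the right? Two neutral molecules. One is the sulfide dimethoxymethyl methyl sulfide, in which C6 with the former H3 on it is now a methyl group on S9. The other is isobutene, in which C7 bears two methyl groups and the methylene end C3.

Which bonds are new? H3-C6 forms, and C3-C7 rises to a double bond. Which bonds are gone? H3-C3 breaks, and C7-S9 breaks.

The two levels differ in how the energy is computed, not in the structures: the geometries are those of B3LYP-D3(BJ)/def2-SVP; by reaction energy is meant the difference between the separate, relaxed molecules of the two sides; electronic energies in the gas phase are used throughout.

This step's reaction energy reads -32.8 kcal/mol at B3LYP-D3(BJ)/def2-SVP and -32.4 kcal/mol at ωB97M-V/def2-TZVP; that is a shift of +0.4 kcal/mol.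

In this class, with 62 steps counted, the same change of level shifts the reaction energy by +2.9 kcal/mol in the median, by +0.6 kcal/mol to +4.4 kcal/mol in eight of ten; this step is among those counted and lies under that span.

On a further step of the class, the estimate of the reaction energy at ωB97M-V/def2-TZVP is the value at B3LYP-D3(BJ)/def2-SVP plus 2.9 kcal/mol, allowing 2.3 kcal/mol, that span's farthest reach from its median; the margin is on the shift between the two levels alone, not on how accurate either level is; in this class the margin exceeds half of the median shift (2.3 kcal/mol against 2.9 kcal/mol): eight of ten counted steps shift the same way, by anything from +0.6 kcal/mol to +4.4 kcal/mol, so the rule gives the direction rather than the size.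

On this step: -32.8 kcal/mol plus 2.9 kcal/mol gives -29.9 kcal/mol; at ωB97M-V/def2-TZVP the calculation gives -32.4 kcal/mol; the difference, 2.5 kcal/mol, is outside the margin; taken over unchanged, the value at B3LYP-D3(BJ)/def2-SVP would lie 0.4 kcal/mol from the one at ωB97M-V/def2-TZVP: closer than the rule's estimate.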